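`C[S:4]C1CC1.Fc1cc(F)cc([C:9](=[O:8])[O:6][OH:1])c1`

How does an oxygen atom get from this peracid onto this sulfide, bond by bond?

Start with what the drawing gives you. The sulfur S4 carries a methyl group and a cyclopropyl ring. In the partner, O1 bears H1 and is bonded to O6. O6 sits on the carbon C9, which also has a double bond to O8 and carries an aryl ring with two fluorine atoms.

The step as drawn runs `C[S:4]C1CC1.Fc1cc(F)cc([C:9](=[O:8])[O:6][OH:1])c1>>C[S@@:4](C1CC1)=[O:1].Fc1cc(F)cc([C:9]([OH:8])=[O:6])c1`.

The step drawn here, read from left to right, is an oxidation of a sulfide or thiophene at sulfur by a peracid.

Compare the two sides. S4-O1 and H1-O8 form, while O1-H1 and O1-O6 break. As drawn, O6-C9 rises to a double bond and C9-O8 drops to a single bond.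

From these structures one would expect the sulfur to attack O1. The forecaster reasoned that this attack, the cleavage of O1-O6 and the transfer of H1 to O8 would all pass through one saddle point. It reasoned that the proton would lag, so O1-O6 should change earlier than O1-H1. The forecaster thought that sulfide and peracid were both good partners, so the transition state should lie central along the path. It expected the two fluorine atoms to help the carboxylate leave and to lower the barrier.

Now we can follow the atoms along the path. Energies are given in electronic energy at B3LYP-D3(BJ)/def2-SVP in the gas phase, unless something else is named, and a barrier is counted from the complex of the two partners. By bond order is meant the Wiberg bond order in the IAO basis, by charge the IAO charge.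

Keep your eye on S4-O1 and O1-O6: at 25% of the stretch of the path in which the bonds change the electronic energy at B3LYP-D3(BJ)/def2-SVP in the gas phase is 10.0 kcal/mol above the complex of the two partners, with S4-O1 at 2.28 Å (bond order 0.35), H1-O8 at 1.74 Å (0.11), O1-H1 at 0.99 Å (0.75), O1-O6 at 1.73 Å (0.61).

The calculation gives a barrier of 10.0 kcal/mol in electronic energy above the complex of the two partners at B3LYP-D3(BJ)/def2-SVP in the gas phase. Beside it stands a barrier of 17.2 kcal/mol in electronic energy above the complex of the two partners at ωB97M-V/def2-TZVP//B3LYP-D3(BJ)/def2-SVP in the gas phase. As for the height, the blind forecast of 12.0 kcal/mol for the barrier in electronic energy above the complex of the two partners at B3LYP-D3(BJ)/def2-SVP in the gas phase lies 2.0 kcal/mol over the calculated value and counts as a hit.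

Where does the transition state lie? The transition state lies at 27% of the stretch of the path in which the bonds change.

The blind forecast that the transition state would be central does not hold: judged by how far the bond changes have come, the transition state is early.

And do the bonds change together or one after the other? The forecast that the path would run in one stage holds: along the path the bonds change in one stage.

The next bonds to ask about are O1-O6 and S4-O1. For these two, O1-O6 reaches half of its change at 35% of the stretch of the path in which the bonds change, and S4-O1 reaches half of its change at 45% of that stretch. At the proton, O1-H1 reaches half of its change at 91% of that stretch, and H1-O8 reaches half of its change at 90% of that stretch. On the timing of the two bonds at O1 that break, the blind forecast that O1-O6 would change before O1-H1 along the path holds: along the path O1-O6 changes before O1-H1.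

Turn now to H1 and its two bonds, O1-H1 and H1-O8, with S4-O1 and O1-O6 alongside: at 99% of the stretch of the path in which the bonds change the electronic energy at B3LYP-D3(BJ)/def2-SVP in the gas phase is 21.5 kcal/mol below the complex of the two partners, with S4-O1 at 1.59 Å (bond order 1.06), H1-O8 at 1.14 Å (0.58), O1-H1 at 1.44 Å (0.27), O1-O6 at 2.36 Å (0.02).

The point at 99% of that stretch is not the path's end: its energy stands 23.8 kcal/mol above the minimum at the product end of the path.

The whole step has a reaction energy in electronic energy between the minima at the two ends of the path at B3LYP-D3(BJ)/def2-SVP in the gas phase that comes to -45.3 kcal/mol. The def2-SVP basis is too small for the bonds of oxidised sulfur. B3LYP-D3(BJ)/def2-SVP puts this step's reaction energy too high: on the same geometries ωB97M-V/def2-TZVP gives -55.5 kcal/mol.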